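State how high the barrier of the step below stands, how the atoms are placed along its path, and where its transition state lies.

The answer starts at the reactant end of the path, with the left side of this reaction: `C/[N:4]=[C:9](\C)[O:7][c:5]1cccc(Cl)c1>>C[N:4]([C:9](C)=[O:7])[c:5]1cccc(Cl)c1`. As drawn, from left to right, this step is a Chapman rearrangement.

In the reactant the labelled chain runs from C5 through O7 and C9 to N4. C5 is a carbon of the molecule's ring, and O7 links that ring to C9. C9 carries a methyl group and is double-bonded to N4, and N4 carries a methyl group of its own. The molecule has one six-membered ring, and that ring bears a chlorine atom. The chlorine stands meta to C5. On the right side the same atoms are connected differently: N4 holds C5, C9 and its methyl group, and C9 holds a double bond to O7 and its methyl group. O7 is bonded to C9 alone there. Reading the two sides against each other gives the changes: C5-N4 forms and C5-O7 breaks, so the ring passes from O7 to N4. C9-N4 drops to a single bond, and O7-C9 rises to a double bond. The chlorine and both methyl groups keep their places in the drawing.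

To follow these changes, two conventions are needed. Unless something else is named, an energy here is an electronic energy at B3LYP-D3(BJ)/def2-SVP in the gas phase, and a barrier is counted from the minimum at the reactant end of the path. Bond orders are Wiberg bond orders in the IAO basis and charges are IAO charges.

The atoms to look at are C5, N4 and O7. In the calculation, 4% into the stretch of the path in which the bonds change, the electronic energy at B3LYP-D3(BJ)/def2-SVP in the gas phase stands at 18.4 kcal/mol above the minimum at the reactant end of the path; C5-N4 is 2.22 Å long (bond order 0.06), C5-O7 is 1.42 Å long (0.93).

How high is the barrier? The calculation puts the climb at a 39.7 kcal/mol barrier in electronic energy above the minimum at the reactant end of the path at B3LYP-D3(BJ)/def2-SVP in the gas phase. Beside it stands a 39.7 kcal/mol barrier in electronic energy above the minimum at the reactant end of the path at ωB97M-V/def2-TZVP//B3LYP-D3(BJ)/def2-SVP in the gas phase.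

Where does the transition state lie? The transition state comes at 43% of the stretch of the path in which the bonds change. How far have the bonds C5-N4 and C5-O7 changed there? The two forming and breaking bonds have made 45% of their change in bond order at the transition state, on average: by that measure (under 40% early, over 60% late) it is central; where it lies on the way, in per cent of the stretch, is another measure. The path runs in one stage.

The atom to look at next is O7, on its bond to C5. Along the computed path, 74% into the stretch of the path in which the bonds change, the electronic energy at B3LYP-D3(BJ)/def2-SVP in the gas phase stands at 16.8 kcal/mol above the minimum at the reactant end of the path; C5-N4 is 1.56 Å long (bond order 0.89), C5-O7 is 2.04 Å long (0.14). The point at 74% of that stretch is not the path's end: its energy stands 35.7 kcal/mol above the minimum at the product end of the path. The step as a whole has a -18.9 kcal/mol reaction energy in electronic energy between the minima at the two ends of the path at B3LYP-D3(BJ)/def2-SVP in the gas phase.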